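`FC(F)(F)c1cccc([C:2]2=[CH:1][CH2:3][N:6]=[N:4][CH2:8]2)c1`

The only substituent on the six-membered ring of the reactant is an aryl group on C2: a phenyl ring that carries a trifluoromethyl group meta to the point of attachment. The other ring carbons carry hydrogen alone: C1 has one, while C3 and C8 have two each. The nitrogens N4 and N6 carry nothing beyond their ring bonds. As drawn, the reaction is `FC(F)(F)c1cccc([C:2]2=[CH:1][CH2:3][N:6]=[N:4][CH2:8]2)c1>>FC(F)(F)c1cccc([C:2]([CH:1]=[CH2:3])=[CH2:8])c1.[N:6]#[N:4]`. As drawn, from left to right, this step is a retro-Diels-Alder loss of dinitrogen from a 3,6-dihydropyridazine to a diene.

Which atoms make up the ring? Going round from the carbon with the aryl group, the sequence is C2, C1, C3, N6, N4, C8, and C8 is joined to C2. That makes four carbons and two nitrogens. The ring holds two double bonds, one between C1 and C2 and one between N4 and N6.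

What stands next to each nitrogen? N6 is bonded to the methylene carbon C3, and C3 is attached to C1, the end of the carbon-carbon double bond that bears a hydrogen. N4 is bonded to the methylene carbon C8, and C8 is attached to C2, the end that bears the aryl group. The two methylene carbons therefore differ as drawn, by what stands on their neighbours.

Which bonds break? Two do: C3-N6 and C8-N4. These are the two carbon-nitrogen single bonds of the ring, and with them the ring opens on both sides of the nitrogen pair. No two atoms that were apart in the reactant become bonded. Every other change is a change of order between atoms already joined.

What becomes of those bonds? N4-N6 goes from the double bond of the ring to the triple bond of dinitrogen, which leaves as a separate molecule. C3-C1 rises to a double bond. C2-C8 rises to a double bond. C1-C2 drops to a single bond.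

What remains of the carbon skeleton? It is a chain of four carbons, C3, C1, C2, C8, with a double bond at each end and a single bond in the middle. The aryl group stays on C2, now an inner carbon of the diene, with the methylene end C8 beside it. C1 keeps its one hydrogen, and C3 is the other methylene end. The phenyl ring and its trifluoromethyl group are drawn unchanged on both sides.

Energies are electronic, at B3LYP-D3(BJ)/def2-SVP in the gas phase, counted from the minimum at the reactant end of the path; how far a bond has come means the share made of its change in Wiberg bond order between the path's two ends. This step's barrier is 9.9 kcal/mol and its reaction energy -30.8 kcal/mol. The saddle point has C3-N6 at 1.88 Å (bond order 0.55) and C8-N4 at 1.79 Å (bond order 0.61). There the two breaking bonds have come 39% of their way on the mean; in its class, 274 steps computed alike, the median is 38% and eight of ten lie between 35% and 41%: this step lies inside that span. These steps split at their median reaction energy, -31.5 kcal/mol: the more downhill half has its saddle points at a median of 38%, the other half at 39%: within a point of each other: in this class the two halves do not part; this step is of the less downhill half. Three classes computed alike, in the order of their median reaction energies, each with that median and with the median of how far the bonds have come at its saddle points: this step's class, 274 steps: -31.5 kcal/mol, 38%; a loss of carbon dioxide from a beta-lactone ([2+2] cycloreversion to an alkene), 142 steps: -14.7 kcal/mol, 59%; a loss of dinitrogen from a 2,5-disubstituted tetrazole to a nitrile imine, 74 steps: +20.4 kcal/mol, 68%. In this step's class the bonds have come within 3 points of the class's median in eight of ten or more of the steps: so much to allow for on a next step of the class. For steps of this kind the more reliable ωB97M-V/def2-TZVP puts the reaction energy about 5 kcal/mol lower than B3LYP-D3(BJ)/def2-SVP does, which would make it about -36 kcal/mol for this step. At ωB97M-V/def2-TZVP the median reaction energy for this step's class would be about -36 kcal/mol in place of -31.5 kcal/mol.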